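`CCO[C:4](=[O:7])[CH2:3][SiH:5](C)C>>CCO[C:4]([O:7][SiH:5](C)C)=[CH2:3]`

`C[SiH:5](C)[CH2:3][CH:4]=[O:7]>>C[SiH:5](C)[O:7][CH:4]=[CH2:3]`

Taken from left to right as drawn, the one reaction is a 1,3-shift of a silyl group from carbon to oxygen and so is the other.

One change separates the two reactions: C4 carries an ethoxy group in the ethoxy member and a hydrogen atom in the hydrogen member. Note for later, the left-hand side of both: C4 is a carbonyl carbon, double-bonded to O7 and joined to the methylene C3, and C3 is bonded to Si5, a silicon with two methyl groups and a hydrogen. Right-hand side of both: Si5 now sits on O7, and C3 is a terminal methylene end on C4. Bond changes, the same for both members: Si5-O7 is the new bond, Si5-C3 is lost, C3-C4 rises to a double bond, and C4-O7 drops to a single bond. The varied group stays on C4 on both sides, so it sits directly on an atom whose bonds change, next to C3 and O7. In the ethoxy member, the group's oxygen is the atom attached to C4, with its ethyl part further off.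

Neither kind of energy has structures of its own: structures and harmonic frequencies are those of B3LYP-D3(BJ)/def2-SVP; right-hand side less left-hand side, taken between the reactant and the product, each at its lowest located minimum: that is either member's reaction energy; a difference of 1.0 kcal/mol or less is too close to call; above that, the lower reaction energy is the more negative or less positive one; only the kind of energy changes; level and medium stay B3LYP-D3(BJ)/def2-SVP and the gas phase; free energy is meant at 298.15 K, with each molecule as an ideal gas at 1 atm.

In electronic energy, 5.1 kcal/mol is computed as the reaction energy of the ethoxy member, -9.5 kcal/mol as that of the hydrogen member: the hydrogen member is lower in reaction energy by 14.6 kcal/mol.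

For the reaction energy in free energy the calculation returns 5.4 kcal/mol for the ethoxy member and -8.8 kcal/mol for the hydrogen member; the hydrogen member's reaction energy is the lower of the two, by 14.2 kcal/mol.

The difference, the hydrogen member's reaction energy less the ethoxy member's, is itself a reaction energy: that of a formal exchange, the hydrogen member's reaction run forwards and the ethoxy member's run backwards.

The step from electronic energy to free energy changes the reaction energy of the ethoxy member by +0.3 kcal/mol and that of the hydrogen member by +0.7 kcal/mol; the difference was -14.6 kcal/mol and becomes -14.2 kcal/mol: a change of 0.4 kcal/mol.

Within the class (196 counted pairs from 185 reactions), a reaction energy shifts by 0.5 kcal/mol in the median, a difference by 0.6 kcal/mol (sizes only); eight in ten differences change by 1.2 kcal/mol at most; ranking is possible in electronic energy for 145 pairs: in free energy the ranking comes out the same in 136, opposite in none, too close to call in 9; this pair is part of that count.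

If a further pair from the class is to be judged, take the difference as it stands in electronic energy and use that value in free energy: eight pairs out of ten stay within 1.2 kcal/mol; in 136 of the 145 ranked pairs the lower member stays the same; single reaction energies are shifted no more than differences in this class: 0.5 kcal/mol against 0.6 kcal/mol in the median; the counts compare one setting with the other and give no verdict on the harmonic treatment.

This pair: a change of 0.4 kcal/mol in the difference, within the 1.2 kcal/mol that covers eight pairs in ten; the hydrogen member stays the lower member, in electronic energy and in free energy.

How often such an estimate holds was counted on some computed cases of the class; for further cases it may hold less often.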